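`C[C@:11]12[CH:1]=[CH:4][C@H:3]([C:6](=O)[O:5]1)[CH:8]=[C:10]2CO`

What does exchanging the group on C11 do to the step `C[C@:11]12[CH:1]=[CH:4][C@H:3]([C:6](=O)[O:5]1)[CH:8]=[C:10]2CO>>C[c:11]1[cH:1][cH:4][cH:3][cH:8][c:10]1CO.O=[C:6]=[O:5]`?

Read the drawing from the reactant's side. The methyl member, `C[C@@:11]12[CH:1]=[CH:4][C@@H:3]([CH:8]=[C:10]1CO)[C:6](=O)[O:5]2`, is a bicyclic lactone: a six-membered carbon ring spanned by a bridge of one oxygen and one carbonyl carbon. C3 holds the carbonyl carbon C6, and C11 holds the oxygen O5. Two bonds break, C3-C6 and C11-O5. The bridge leaves as carbon dioxide, and the carbon ring remains as a benzene ring with the methyl group and the hydroxymethyl group on neighbouring carbons.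

The second member, `O=[C:6]1[O:5][C@:11]2(C(F)(F)F)[CH:1]=[CH:4][C@H:3]1[CH:8]=[C:10]2CO`, is the same molecule with a trifluoromethyl group on C11 in place of the methyl group. Nothing else differs. The changed group sits directly on an atom that loses a bond: C11 gives up O5. C3, the carbon at the other breaking bond, lies across the ring and has no direct bond to C11.

Two questions open from this. Does the exchange touch the height of the barrier? And does it show at C11-O5 alone, or at C3-C6 as well?

The barrier comes up now. What follows is electronic energy at ωB97M-V/def2-TZVP on geometries from B3LYP-D3(BJ)/def2-SVP in the gas phase wherever nothing else is named, with each barrier counted from the reactant at its lowest located minimum. Across the pair, from the trifluoromethyl member to the methyl member the barrier in electronic energy above the reactant at its lowest located minimum at ωB97M-V/def2-TZVP//B3LYP-D3(BJ)/def2-SVP in the gas phase goes down by 4.6 kcal/mol, from 21.5 kcal/mol to 16.9 kcal/mol.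

Next come the transition states, bond by bond. The bond orders are of Wiberg's kind, in the IAO basis, at B3LYP-D3(BJ)/def2-SVP. The bond on the changed carbon is the one to look at now. C11-O5 at the transition state of the trifluoromethyl member, 1.91 Å, is shorter than that bond at the transition state of the methyl member, 1.95 Å.

Across the ring, the other breaking bond comes out with a C3-C6 distance of 1.75 Å at the transition state of the trifluoromethyl member and a C3-C6 distance of 1.72 Å at the transition state of the methyl member.

Which of the two bonds has come further in each member? At the transition state of the trifluoromethyl member, C11-O5 is further along than C3-C6, and at the transition state of the methyl member, C11-O5 is further along than C3-C6.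

How evenly do the two bonds share the change? The two members are about the same in the share of its change in bond order that C3-C6 has made and the share of its change in bond order that C11-O5 has made, all at the transition state.

And where on the path do these saddle points stand? The transition state is early in both members.

Where does the step end? The methyl member arrives at `Cc1ccccc1CO` and the trifluoromethyl member at `OCc1ccccc1C(F)(F)F`, each beside carbon dioxide. The reaction energy in electronic energy between the separate, relaxed molecules of the two sides at ωB97M-V/def2-TZVP//B3LYP-D3(BJ)/def2-SVP in the gas phase for the methyl member, -40.6 kcal/mol, is higher than that for the trifluoromethyl member, -44.8 kcal/mol.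

And the two barriers from the method that supplied the geometries? The barrier in electronic energy above the reactant at its lowest located minimum at B3LYP-D3(BJ)/def2-SVP in the gas phase for the trifluoromethyl member, 15.8 kcal/mol, is higher than that for the methyl member, 11.9 kcal/mol.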